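`C[C@@:6]1(c2ccc(C(F)(F)F)cc2)[CH:4]=[CH:9][CH2:3][S:5]1(=O)=O>>C/[C:6](c1ccc(C(F)(F)F)cc1)=[CH:4]\[CH:9]=[CH2:3].O=[S:5]=O`

`COc1ccc([C@:6]2(C)[CH:4]=[CH:9][CH2:3][S:5]2(=O)=O)cc1>>COc1ccc(/[C:6](C)=[CH:4]/[CH:9]=[CH2:3])cc1.O=[S:5]=O`

As drawn, from left to right, either reaction is a cheletropic loss of sulfur dioxide from a 3-sulfolene to a diene.

The single change between the two structures lies in the aryl group on C6: the 4-(trifluoromethyl)phenyl member carries a trifluoromethyl group on its phenyl ring where the 4-methoxyphenyl member carries a methoxy group. In each member, that substituent stands on the ring carbon opposite the one bonded to C6. The phenyl ring itself is bonded directly to C6, an atom that loses a bond in the reaction, and the varied substituent is separated from C6 by that ring. Each reactant is a five-membered ring of four carbons and one sulfur, with two oxygens on the sulfur. Going round the ring from S5, one meets C6, which bears a methyl group as well as the aryl group, then C4 and C9, joined by the ring's double bond, then the methylene carbon C3, which closes back on S5. The bonds that break are the same in both reactions: C6-S5 and C3-S5, the two bonds that hold the sulfur in the ring. No bond is drawn between atoms that were previously unbonded. Within the carbon chain, C6-C4 rises to a double bond, C9-C3 rises to a double bond, and C4-C9 drops to a single bond. The products are sulfur dioxide, made up of S5 and its two oxygens, and an open-chain diene with C3 as its terminal methylene. Sulfur dioxide is common to both reactions, and the diene of each member keeps that member's aryl group and the methyl group on C6.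

A gap is called only where it is larger than 1.0 kcal/mol; the two barriers have one kind of zero: the reactant at its lowest located minimum; both media are asked on one set of geometries, optimised in the gas phase; the kind of energy and the level stay the same throughout: electronic energy, at B3LYP-D3(BJ)/def2-SVP.

In the gas phase the barrier is 18.0 kcal/mol for the 4-(trifluoromethyl)phenyl member and 17.2 kcal/mol for the 4-methoxyphenyl member: the two lie 0.8 kcal/mol apart, too close to call.

For the 4-(trifluoromethyl)phenyl member the barrier in a conductor-like polarizable continuum model of acetonitrile is 19.2 kcal/mol, for the 4-methoxyphenyl member it is 18.0 kcal/mol; the 4-methoxyphenyl member's is the lower by 1.2 kcal/mol.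

From the gas phase to the conductor-like model of acetonitrile the 4-(trifluoromethyl)phenyl member's barrier moves by +1.2 kcal/mol and the 4-methoxyphenyl member's by +0.8 kcal/mol: the gap (the 4-methoxyphenyl member's barrier less the 4-(trifluoromethyl)phenyl member's) goes from -0.8 kcal/mol to -1.2 kcal/mol and so moves by 0.4 kcal/mol.

Across 397 counted pairs of 293 reactions in this class, the median size of a barrier's move is 0.9 kcal/mol, that of a gap's move 0.7 kcal/mol; 1.5 kcal/mol or less holds for eight of ten gaps; where the gap is called in the gas phase, in 225 pairs, the order holds in the conductor-like model of acetonitrile in 173, turns in 1 and is too close to call in 51; the count holds this pair too.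

Where a further pair of the class comes in, the estimate of the gap in the conductor-like model of acetonitrile is the gap in the gas phase, to within 1.5 kcal/mol in eight cases of ten; a single barrier moves further, though by less than twice as much: 0.9 kcal/mol in the median against 0.7 kcal/mol; none of these numbers says how accurate the continuum model is.

This pair's gap moves by 0.4 kcal/mol, within the 1.5 kcal/mol that eight of ten keep; the order of the two is too close to call in the gas phase and called in the conductor-like model of acetonitrile, with the 4-methoxyphenyl member the lower.

How often such an estimate holds was counted on some computed cases of the class; for further cases it may hold less often.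

Outside that comparison, on the same geometries, the more reliable ωB97M-V/def2-TZVP gives gas-phase barriers of 32.5 kcal/mol for the 4-(trifluoromethyl)phenyl member and 31.8 kcal/mol for the 4-methoxyphenyl member.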